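Question: for the loss of methane from `[CH3:3]OC[C:4]([CH3:5])=O` to give `O=C1COC1`, how high is the barrier, how long are the two forming bonds at the transition state, and where on the path does that transition state lie?

The forecaster pictured all four bond changes happening in one motion. The drawn structures show what has to happen. C4 is the carbonyl carbon and carries the methyl carbon C5. C3 is the methyl carbon on the ether oxygen and carries H3. C4-C5 breaks and C3-H3 breaks, while C3-C4 forms and C5-H3 forms. The products are `O=[C:4]1CO[CH2:3]1`, a ring of four atoms holding the ketone and the ether oxygen, and methane, `[CH4:5]`. The reacting atoms C3, H3, C5 and C4 form a ring of four atoms at the transition state.

The forecaster mistakenly saw no lone pair placed to support a charged intermediate, overlooking that the ether oxygen could stabilise a positive charge on C3, so it expected a tight cyclic exchange with no polar help. It reasoned that two sigma bonds would have to be broken to a good extent while their replacements were only partly made. It argued that a four-centre arrangement would force poor orbital overlap between saturated carbons. It also thought that closing a small ring would add to the cost, and that the carbonyl group should help only marginally since its pi system would lie roughly at right angles to the exchanging bonds. From these points the forecaster concluded that the barrier would be very high. For the geometry, the forecaster pictured H3 roughly midway between its two carbons but closer to its new partner. It expected C3-C4 to be still long, since ring closure was thought to trail the hydrogen transfer. Given the heavy reorganisation of bonds, the forecaster judged that the transition state would be central.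

Now the answer from the calculation, geometry to begin with. The optimised saddle point has C5-H3 measuring 1.41 Å at the transition state, against C5-H3 measuring 1.10 Å at the product end of the path. On this hydrogen contact, the blind forecast of 1.45 Å for C5-H3 at the transition state is 0.04 Å longer than the calculated value and counts as a hit. The ring-closing contact appears as C3-C4 measuring 2.03 Å, and methane's partner ends with C3-C4 measuring 1.53 Å at the product end of the path. The blind forecast of 2.05 Å for C3-C4 at the transition state is 0.02 Å longer than the calculated value and counts as a hit. The two breaking bonds are found as C3-H3 measuring 1.58 Å and C4-C5 measuring 2.00 Å.

The energy needs a convention: what follows is electronic energy at B3LYP-D3(BJ)/def2-SVP in the gas phase wherever nothing else is named, with each barrier counted from the minimum at the reactant end of the path. The climb to the four-membered saddle point is a barrier in electronic energy above the minimum at the reactant end of the path at B3LYP-D3(BJ)/def2-SVP in the gas phase that comes to 99.1 kcal/mol. Set against that figure, the blind forecast of 88.0 kcal/mol for the barrier in electronic energy above the minimum at the reactant end of the path at B3LYP-D3(BJ)/def2-SVP in the gas phase lies 11.1 kcal/mol under the calculated value. Across the whole step the calculation finds a reaction energy in electronic energy between the minima at the two ends of the path at B3LYP-D3(BJ)/def2-SVP in the gas phase that comes to 21.6 kcal/mol.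

The position of the transition state remains, and it is read from bond orders; by bond order is meant the Wiberg bond order in the IAO basis, by charge the IAO charge. Of the breaking bonds, C3-H3 has made 77% of its change in bond order at the transition state, and C4-C5 has made 60% of its change in bond order. Of the forming bonds, C5-H3 has made 32% of its change in bond order, and C3-C4 has made 39% of its change in bond order. Over the set, the four forming and breaking bonds have made 52% of their change in bond order on average. As to where the saddle point lies, the blind forecast that the transition state would be central holds: the transition state is central.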